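`c1ccc([CH:9]=[N+:8]=[N-:7])cc1.FC(F)(F)[C:3]#[CH:5]>>FC(F)(F)[C:3]1=[CH:5][N:7]=[N:8][C@@H:9]1c1ccccc1`

`COC(=O)[CH:9]=[N+:8]=[N-:7].FC(F)(F)[C:3]#[CH:5]>>COC(=O)[C@@H:9]1[N:8]=[N:7][CH:5]=[C:3]1C(F)(F)F`

Taken from left to right as drawn, the one reaction is a 1,3-dipolar cycloaddition of a diazo compound to an alkyne and so is the other.

Same in the phenyl member and the methoxycarbonyl member: the left-hand side holds a diazo compound and one alkyne, and the right-hand side holds a single ring molecule. The alkyne has C3 and C5 joined by a triple bond, with a trifluoromethyl group on C3 and hydrogen on C5. The diazo compound has the chain C9, N8, N7, with a positive formal charge on N8 and a negative one on N7; C9 carries one hydrogen and the group that varies.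

The ring on the right-hand side has five atoms: C9, C3, C5, N7, N8. Two bonds are new there, C9-C3 and N7-C5. C9-N8 drops to a single bond, and C3-C5 is a double bond on the right-hand side. No connection between two atoms is gone, and the formal charges on N7 and N8 are absent from the ring.

The one group that differs sits on C9: a phenyl ring in the phenyl member, and in the methoxycarbonyl member a methyl ester bound through its carbonyl carbon. C9 is itself an atom whose bonds change. The group stands directly on it on both sides of each reaction: on the left-hand side at the end of the diazo chain, on the right-hand side on the ring carbon between N8 and C3.

Either member's reaction energy is a difference between the separate, relaxed molecules of the two sides: right-hand side less left-hand side; structures are not part of the comparison: reactants and products are those optimised at B3LYP-D3(BJ)/def2-SVP for both levels; what is compared throughout is the electronic reaction energy in the gas phase; two reaction energies within 1.0 kcal/mol of each other are too close to call; otherwise the more negative one is named as the lower.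

The phenyl member has a reaction energy of -47.4 kcal/mol at B3LYP/def2-SVP, the methoxycarbonyl member one of -43.6 kcal/mol; the difference comes to 3.8 kcal/mol, and the lower value belongs to the phenyl member.

At B3LYP-D3(BJ)/def2-SVP the phenyl member shows a reaction energy of -54.5 kcal/mol, the methoxycarbonyl member one of -49.9 kcal/mol; the phenyl member's reaction energy is the lower of the two, by 4.6 kcal/mol.

On paper, the methoxycarbonyl member's reaction forwards and the phenyl member's backwards add up to an exchange, whose energy is the methoxycarbonyl member's reaction energy less the phenyl member's.

The shifts from B3LYP/def2-SVP to B3LYP-D3(BJ)/def2-SVP are -7.1 kcal/mol (the phenyl member) and -6.3 kcal/mol (the methoxycarbonyl member); the difference between the two changes by 0.8 kcal/mol, from +3.8 kcal/mol to +4.6 kcal/mol.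

From 315 reactions of this class 329 pairs were formed and counted: the median sizes are 6.8 kcal/mol for the shift of a reaction energy and 0.7 kcal/mol for the change of a difference; in eight pairs out of ten the change stays at 1.7 kcal/mol or less; a lower member is named at B3LYP/def2-SVP in 241 pairs; at B3LYP-D3(BJ)/def2-SVP that member stays lower in 218, gives way in 5, and the call is too close in 18; that count includes this pair.

For one more pair from the class, carry the difference at B3LYP/def2-SVP over unchanged; eight times out of ten the difference at B3LYP-D3(BJ)/def2-SVP lies within 1.7 kcal/mol of that; of the 241 ranked pairs the ranking survives in 218; single reaction energies are shifted at least twice as much, 6.8 kcal/mol against 0.7 kcal/mol in the median; whether either level is right in itself, these counts do not say.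

For this pair the rule is off by 0.8 kcal/mol, a miss within the 1.7 kcal/mol that covers eight pairs in ten; the phenyl member stays the lower member, at B3LYP/def2-SVP and at B3LYP-D3(BJ)/def2-SVP.

How often such an estimate holds was counted on some computed cases of the class; for further cases it may hold less often.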